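`C[C@H]1[C@H]([N+](=O)[O-])[C@@:1]2(C)[N:8]=[N:4][C@@H:2]1[N:7]=[N:5]2`

C1-N5 and N7-C2 are the bonds to look at in this drawing: `C[C@H]1[C@H]([N+](=O)[O-])[C@@:1]2(C)[N:8]=[N:4][C@@H:2]1[N:7]=[N:5]2>>C[C@H]1[C@H]([N+](=O)[O-])[C:1](C)=[N:8][N:4]=[CH:2]1.[N:7]#[N:5]`.

As drawn, from left to right, this step is a retro-Diels-Alder loss of dinitrogen from the bicyclic adduct of an azine and an alkene.

What is the molecule on the left? It is a bicyclic molecule with C1 and C2 as its bridgeheads, linked by three bridges. One bridge is the pair N8 and N4, joined by a double bond. A second is the pair N5 and N7, also joined by a double bond. The third is a pair of saturated carbons.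

What sits at the reacting atoms? C1 carries a methyl group and C2 carries a hydrogen. The saturated carbon bonded to C1 bears the nitro group, and the one bonded to C2 bears a methyl group.

What stands on the right? There are two molecules. One is dinitrogen, `[N:7]#[N:5]`, made of N5 and N7. The other is a six-membered ring of C1, N8, N4, C2 and the two saturated carbons: `CC1=NN=C[C@@H](C)[C@@H]1[N+](=O)[O-]`.

Which bonds differ between the two sides? C1-N5 breaks, and N7-C2 breaks. C1-N8 rises to a double bond, and C2-N4 rises to a double bond. N4-N8 drops to a single bond. N5-N7 rises to a triple bond.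

Both levels are run on one set of geometries, from B3LYP-D3(BJ)/def2-SVP; each reaction energy is taken between the separate, relaxed molecules of the two sides; the comparison is of electronic energies in the gas phase.

This step's reaction energy reads -39.8 kcal/mol at B3LYP/def2-SVP and -34.3 kcal/mol at B3LYP-D3(BJ)/def2-SVP, a shift of +5.5 kcal/mol.

Over 538 counted steps of this class, shifts run from +4.8 kcal/mol to +5.9 kcal/mol in eight cases of ten, with a median of +5.4 kcal/mol; among those counted, this step lies inside that span.

Given a further step of the class, the class's rule gives its reaction energy at B3LYP-D3(BJ)/def2-SVP as the one at B3LYP/def2-SVP plus 5.4 kcal/mol; the margin is 0.6 kcal/mol, as far as that span reaches from the median; what the margin covers is the shift's spread among the counted steps, not the error of either level.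

This step by the rule: -39.8 kcal/mol plus 5.4 kcal/mol comes to -34.4 kcal/mol; the value computed at B3LYP-D3(BJ)/def2-SVP is -34.3 kcal/mol, a gap of 0.1 kcal/mol, inside the margin.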